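`CC(C)=[N+:7]([O-:4])[CH2:3]C`

C3-O4 and C3-N7 are the two bonds to watch in `CC(C)=[N+:7]([O-:4])[CH2:3]C>>CC(C)=[N:7][O:4][CH2:3]C`. What changes in this step is this: a carbon-oxygen bond forms and a carbon-nitrogen bond breaks; the class of this step holds steps that start from one molecule, taken from a public data set and computed anew, that share one pattern of such changes with it. In the steps of one class the same bonds change and the same ones share an atom; the members have at most 10 non-hydrogen atoms.

C3-O4 forms and C3-N7 breaks, and C3 is the atom the two bonds share. The reactant is a nitrone: a neutral molecule of seven non-hydrogen atoms with two formal charges on neighbouring atoms. N7 carries the positive charge and has three neighbours: O4, C3 and a carbon joined to it by a double bond. That carbon bears two methyl groups, the frame of acetone. O4 carries the negative charge and is bonded to N7 alone. C3 is the methylene carbon of an ethyl group: beyond its two hydrogens it bears one methyl group, and in the reactant its fourth bond runs to N7. The product is an oxime ether with the ethyl group on oxygen. What is new in it is the C3-O4 bond: O4 now has two neighbours, N7 and C3, and no formal charge, while N7 has two neighbours and no formal charge either.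

Barriers from the minimum at the reactant end of the path, in electronic energy, in the gas phase, on geometries optimised at B3LYP-D3(BJ)/def2-SVP. -1.9 kcal/mol: by so much this step's barrier moves from B3LYP-D3(BJ)/def2-SVP, 68.9 kcal/mol, to ωB97M-V/def2-TZVP, 67.0 kcal/mol. Among the 145 steps of its class computed alike the median move is +0.6 kcal/mol; between -2.4 kcal/mol and +2.8 kcal/mol lie eight of ten: this step lies inside that span. The class moves by +0.6 kcal/mol in the median, by less than its allowance; on a single step the median may help or not; for a next step of this class computed alike, add the class's median to its barrier at B3LYP-D3(BJ)/def2-SVP and allow 3.0 kcal/mol either way for the barrier at ωB97M-V/def2-TZVP: of the steps counted, eight of ten or more bear that out. If nothing is added, this step's barrier at B3LYP-D3(BJ)/def2-SVP is 1.9 kcal/mol off the one at ωB97M-V/def2-TZVP; adding the median gives 69.5 kcal/mol and leaves 2.5 kcal/mol: within the allowance; here the barrier at B3LYP-D3(BJ)/def2-SVP taken as it is lies nearer than the sum. This step belongs to the 145 steps counted.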